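I start from the bonds in `C1CC1[CH2:6][OH:7].FC[CH:8]=[O:5]>>C1CC1[CH:6]=[O:7].FC[CH2:8][OH:5]`: H6-C6 and O7-H7 break, H6-C8 and H7-O5 form. So H6 goes from C6 to C8, and H7 goes from O7 to O5. C6 carries the three-membered ring. C8 carries the fluorinated methylene group. C6-O7 rises to a double bond. C8-O5 drops to a single bond. As drawn, from left to right, this step is an uncatalysed transfer of two hydrogens from an alcohol to a carbonyl group.

I have one saddle point to reach, and several questions about it. How high is it? From which starting point do I count? What happens to the number when I keep the geometries and change the method? Does a surrounding continuum shift it? Where does the step end?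

I need an energy now, so I fix my terms: the level is ωB97M-V/def2-TZVP//B3LYP-D3(BJ)/def2-SVP in the gas phase, the energies are given in electronic energy and a barrier is counted from the separated molecules, unless something else is named. I take the plain case and write down a barrier of 26.1 kcal/mol in electronic energy above the separated molecules at ωB97M-V/def2-TZVP//B3LYP-D3(BJ)/def2-SVP in the gas phase.

Next comes the zero. The two molecules can start apart, or they can start as a complex. I move the zero to the complex, and the same saddle point has a barrier of 31.5 kcal/mol in electronic energy above the complex of the two partners at ωB97M-V/def2-TZVP//B3LYP-D3(BJ)/def2-SVP in the gas phase.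

Now I ask how far apart the two zeros lie on the level of the geometries. Counted from the complex of the two partners the barrier in electronic energy at B3LYP-D3(BJ)/def2-SVP in the gas phase is 9.6 kcal/mol higher than counted from the separated molecules. Keep basis-set superposition in mind: with a double-zeta basis, partners that sit close use each other's basis functions, so the complex and the saddle point both come out a few kcal/mol too low relative to the separated molecules.

I turn to the method and leave every structure alone. I line up all the values in one row. On the geometries optimised at B3LYP-D3(BJ)/def2-SVP, the saddle point's and those of the minima on both sides, the barrier in electronic energy above the separated molecules in the gas phase comes to 16.5 kcal/mol at B3LYP-D3(BJ)/def2-SVP, 25.1 kcal/mol at M06-2X/6-311+G(d,p), 23.4 kcal/mol at M06-2X/6-31G(d), 25.3 kcal/mol at ωB97X-D/6-311+G(d,p) and 26.1 kcal/mol at ωB97M-V/def2-TZVP.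

Now I take the shifts one at a time. Set against B3LYP-D3(BJ)/def2-SVP, M06-2X/6-31G(d)//B3LYP-D3(BJ)/def2-SVP raises the barrier, counted from the separated molecules, by 6.9 kcal/mol; both barriers are in electronic energy in the gas phase. I keep the same functional and take its other basis set. Set against B3LYP-D3(BJ)/def2-SVP, M06-2X/6-311+G(d,p)//B3LYP-D3(BJ)/def2-SVP raises the barrier, counted from the separated molecules, by 8.6 kcal/mol; both barriers are in electronic energy in the gas phase. One functional remains on my list. Set against B3LYP-D3(BJ)/def2-SVP, ωB97X-D/6-311+G(d,p)//B3LYP-D3(BJ)/def2-SVP raises the barrier, counted from the separated molecules, by 8.8 kcal/mol; both barriers are in electronic energy in the gas phase.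

The continuum comes last, with two solvents and two models for each. I begin with the first solvent. Going from the gas phase to a conductor-like polarizable continuum model of toluene at B3LYP-D3(BJ)/def2-SVP, in electronic energy, raises the barrier, counted from the separated molecules, by 1.1 kcal/mol. I switch to its second model. Going from the gas phase to the SMD (solvation model based on density) continuum model of toluene at B3LYP-D3(BJ)/def2-SVP, in electronic energy, moves the barrier, counted from the separated molecules, by 0.4 kcal/mol: the two values count as about the same. I go on to the other solvent. Going from the gas phase to a conductor-like polarizable continuum model of acetonitrile at B3LYP-D3(BJ)/def2-SVP, in electronic energy, raises the barrier, counted from the separated molecules, by 1.8 kcal/mol. I finish with its second model. Going from the gas phase to the SMD (solvation model based on density) continuum model of acetonitrile at B3LYP-D3(BJ)/def2-SVP, in electronic energy, moves the barrier, counted from the separated molecules, by 0.9 kcal/mol: the two values count as about the same.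

That leaves the far end of the path. The step has a reaction energy of -6.6 kcal/mol in electronic energy between the minima at the two ends of the path at B3LYP-D3(BJ)/def2-SVP in the gas phase. The step shows a reaction energy of -6.8 kcal/mol in electronic energy between the minima at the two ends of the path at ωB97M-V/def2-TZVP//B3LYP-D3(BJ)/def2-SVP in the gas phase.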